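How high is the barrier of the step below, and how large is the difference in that number from one level of theory to another?

The bonds to be broken in `CC[C:8]1=[CH:4][CH:3]=[CH:6][CH2:5][S:9](=O)(=O)[CH2:7]1>>CC[C:8](/[CH:4]=[CH:3]\[CH:6]=[CH2:5])=[CH2:7].O=[S:9]=O` are C5-S9 and C7-S9, and no bond has to be made between atoms that start apart. Both belong to a seven-membered ring, which runs through C8, C4, C3, C6, C5, S9 and C7 and carries the ethyl group on C8. Opening that ring at S9 leaves a chain of six carbon atoms, C5, C6, C3, C4, C8 and C7, while S9 departs with its two oxygen atoms as sulfur dioxide. The double bonds of the chain are not where they were in the ring. C5-C6 rises to a double bond, C3-C4 rises to a double bond, and C8-C7 rises to a double bond. C6-C3 drops to a single bond, and C4-C8 drops to a single bond.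

The step drawn here, read from left to right, is a cheletropic loss of sulfur dioxide from a 2,7-dihydrothiepine 1,1-dioxide to a hexa-1,3,5-triene whose middle double bond is cis along the chain.

The saddle point and the minima on both sides of it were optimised at B3LYP-D3(BJ)/def2-SVP in the gas phase, and each of the other levels is a single point on those geometries. How high is the barrier at the geometry's own level? The level is B3LYP-D3(BJ)/def2-SVP in the gas phase and the energies are given in electronic energy, unless something else is named; a barrier is counted from the reactant at its lowest located minimum. The calculation finds a barrier in electronic energy above the reactant at its lowest located minimum at B3LYP-D3(BJ)/def2-SVP in the gas phase that comes to 20.6 kcal/mol.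

What do the other levels give for this one saddle point? The level that differs from the geometry's own by its basis set alone comes next, with a barrier in electronic energy above the reactant at its lowest located minimum at B3LYP-D3(BJ)/6-31G(d)//B3LYP-D3(BJ)/def2-SVP in the gas phase that comes to 22.7 kcal/mol. Two levels remain, each with another functional and another basis set. One of them yields a barrier in electronic energy above the reactant at its lowest located minimum at PBE0-D3(BJ)/def2-TZVP//B3LYP-D3(BJ)/def2-SVP in the gas phase that comes to 34.1 kcal/mol. The remaining level yields a barrier in electronic energy above the reactant at its lowest located minimum at ωB97X-D/6-311+G(d,p)//B3LYP-D3(BJ)/def2-SVP in the gas phase that comes to 31.2 kcal/mol.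

And the energy between the two sides of the step, with the triene and sulfur dioxide as separate molecules? The geometry's own level has a 17.3 kcal/mol reaction energy in electronic energy between the separate, relaxed molecules of the two sides at B3LYP-D3(BJ)/def2-SVP in the gas phase. Its counterpart with the other basis set has a 20.2 kcal/mol reaction energy in electronic energy between the separate, relaxed molecules of the two sides at B3LYP-D3(BJ)/6-31G(d)//B3LYP-D3(BJ)/def2-SVP in the gas phase. The next level has a 31.4 kcal/mol reaction energy in electronic energy between the separate, relaxed molecules of the two sides at PBE0-D3(BJ)/def2-TZVP//B3LYP-D3(BJ)/def2-SVP in the gas phase. The remaining level has a 20.1 kcal/mol reaction energy in electronic energy between the separate, relaxed molecules of the two sides at ωB97X-D/6-311+G(d,p)//B3LYP-D3(BJ)/def2-SVP in the gas phase.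

How large is the shift in the barrier at each single point, set against the geometry's own level? Taking the levels in the same order, in electronic energy in the gas phase, the change from B3LYP-D3(BJ)/def2-SVP to B3LYP-D3(BJ)/6-31G(d)//B3LYP-D3(BJ)/def2-SVP raises the barrier, counted from the reactant at its lowest located minimum, by 2.1 kcal/mol. For the next level, in electronic energy in the gas phase, the change from B3LYP-D3(BJ)/def2-SVP to PBE0-D3(BJ)/def2-TZVP//B3LYP-D3(BJ)/def2-SVP raises the barrier, counted from the reactant at its lowest located minimum, by 13.5 kcal/mol. For the remaining level, in electronic energy in the gas phase, the change from B3LYP-D3(BJ)/def2-SVP to ωB97X-D/6-311+G(d,p)//B3LYP-D3(BJ)/def2-SVP raises the barrier, counted from the reactant at its lowest located minimum, by 10.6 kcal/mol.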